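`CO[c:6]1[cH:8][cH:2]c(=O)o[cH:5]1.C[C:7]#[CH:3]>>CO[C:6]1=[CH:8][C@@H:2]2C(=O)O[C@H:5]1[C:7](C)=[CH:3]2`

`CO[c:6]1[cH:8][cH:2]c(=O)o[cH:5]1.c1csc([C:7]#[CH:3])c1>>CO[C:6]1=[CH:8][C@H:2]2C(=O)O[C@@H:5]1[C:7](c1cccs1)=[CH:3]2`

Read from left to right, both reactions drawn here are of one class: each is a Diels-Alder reaction of a 2-pyrone with an alkyne.

The methyl member and the 2-thienyl member differ in one group: the substituent on C7 of the alkyne, a methyl group in the methyl member and a thiophene ring, joined through the carbon next to its sulfur, in the 2-thienyl member. This group stands directly on a reacting atom, C7, which is one end of the new bond C5-C7. The other alkyne carbon, C3, carries a hydrogen in both members. The remaining molecule is one and the same in both reactions: a six-membered ring of five carbon atoms and one oxygen atom, with a carbonyl group beside the ring oxygen and a methoxy group on a ring carbon. In the labels, C2 stands next to the carbonyl carbon, C5 next to the ring oxygen, and C6, bearing the methoxy group, between C5 and C8. Drawn with localised double bonds, this ring has them at C2-C8 and C6-C5. Two bonds form in each reaction, C2-C3 and C5-C7, and no bond is broken outright. C2-C8 and C6-C5 drop to single bonds, C8-C6 rises to a double bond, and the triple bond C3-C7 becomes a double bond. Each product is a bicyclic lactone with bridgeheads C2 and C5, joined by three bridges: C8-C6, C3-C7 and the lactone unit of carbonyl carbon and ring oxygen.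

At 1.0 kcal/mol or less a gap counts as too close to call; the energies in both media rest on the geometries optimised in the gas phase; the barriers are given in electronic energy, all of them at B3LYP-D3(BJ)/def2-SVP; for either member a barrier is the height above the separated molecules. The methyl member comes to a barrier of 19.2 kcal/mol in the gas phase, the 2-thienyl member to one of 17.6 kcal/mol: the two lie 1.6 kcal/mol apart, and the 2-thienyl member has the lower barrier. The methyl member's barrier stands at 20.1 kcal/mol and the 2-thienyl member's at 19.0 kcal/mol in a conductor-like polarizable continuum model of acetonitrile, a gap of 1.1 kcal/mol with the 2-thienyl member as the lower. Going from the gas phase to the conductor-like model of acetonitrile, the barrier of the methyl member moves by +0.9 kcal/mol, that of the 2-thienyl member by +1.4 kcal/mol; with its sign, as the 2-thienyl member's barrier less the methyl member's, the gap reads -1.6 kcal/mol and then -1.1 kcal/mol: a move of 0.5 kcal/mol. For the 533 pairs counted in this class, which 315 reactions make up, a barrier's move has a median size of 1.2 kcal/mol, a gap's move one of 0.5 kcal/mol, and eight of ten gaps move by no more than 0.9 kcal/mol; counted over the 344 pairs whose gap is called in the gas phase: the same order in the conductor-like model of acetonitrile in 308, the other order in none, too close to call in 36; the count takes in this pair too. If a further pair of this class is in question, the gap in the conductor-like model of acetonitrile is usually found within 0.9 kcal/mol of the gap in the gas phase; the barriers themselves move at least twice as far: 1.2 kcal/mol in the median against 0.5 kcal/mol; these numbers are on the change of medium alone, not on how true the continuum model is. Here the gap moves by 0.5 kcal/mol, which is within the allowance of 0.9 kcal/mol; the 2-thienyl member has the lower barrier in the gas phase and in the conductor-like model of acetonitrile alike: the order holds.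

How often such an estimate holds was counted on some computed cases of the class; for further cases it may hold less often.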